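The forecaster had the drawn structures, the bonds that change, the level, the medium and the question in front of it. It had no number of the calculation: no energy, no length, no bond order.

Here is the step as drawn: `C=C/[CH:9]=[N+:1](/C)[CH2-:5].C[C:6](CC#N)=[CH2:3]>>C=C[C@H:9]1[N:1](C)[CH2:5][C@@:6](C)(CC#N)[CH2:3]1`. As drawn, from left to right, this step is a 1,3-dipolar cycloaddition of an azomethine ylide to an alkene. Partner A is `C=C/[CH:9]=[N+:1](\[CH2-:5])C`, which bears N1, C5 and C9, and partner B is `[CH2:3]=[C:6](C)CC#N`, which bears C3 and C6.

First, reading the labels. N1 sits between C9 and C5 and carries a methyl group. C9 carries the vinyl group, and C5 is a bare methylene end. In partner B, C3 is the methylene end of the double bond, and C6 carries a methyl group and a cyanomethyl group. A methylene stands between C6 and the cyano group. C9-C3 and C5-C6 are the two bonds that form. The ring that closes has five atoms: N1, C5, C6, C3 and C9. C3-C6 drops to a single bond, and C9-N1 drops to a single bond. C6 ends up as a quaternary carbon.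

The forecaster reasoned that the vinyl group on C9 would delocalize the ylide charge and stabilize the dipole. It thought the cyano group too remote to make the alkene a good electron acceptor. It expected both effects to raise the barrier. The forecaster expected C9-C3 to be the shorter forming bond at the transition state, since approach to the bare methylene C3 should be open. It expected C5-C6 to be the longer one, since C6 would end up quaternary. The forecaster concluded that the transition state should be early, since both forming bonds would be long and both partners would stay close to their free forms.

Now the calculation, beginning with the geometry. The optimised saddle point has C9-C3 measuring 2.47 Å at the transition state, and the forecast of 2.20 Å for C9-C3 came out 0.27 Å too short. For the other forming bond the calculation has C5-C6 measuring 2.35 Å. The forecast of 2.40 Å for C5-C6 came out 0.05 Å too long, which counts as a hit. The guess that C9-C3 would be the shorter forming bond does not hold: C5-C6 is the shorter one at the transition state. The new bonds end up with C9-C3 measuring 1.55 Å at the product end of the path and C5-C6 measuring 1.57 Å.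

How far have the bonds come at the saddle point? Charges are IAO charges and bond orders are Wiberg bond orders in the IAO basis, at B3LYP-D3(BJ)/def2-SVP. The forming pair shows a C9-C3 bond order of 0.26 at the transition state and a C5-C6 bond order of 0.29. The existing framework shows a C9-N1 bond order of 1.27, an N1-C5 bond order of 1.31 and a C3-C6 bond order of 1.59. C9-C3 has made 26% of its change in bond order, and C5-C6 has made 31% of its change in bond order. C5-C6 and C9-C3 are about equally far along at the transition state. The two forming bonds have made 28% of their change in bond order on average at the transition state. The path has a single stage. The blind forecast that the transition state would be early holds: the saddle point is early.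

On to the frontier orbitals. Partner A has the HOMO of partner A at -4.2 eV at B3LYP-D3(BJ)/def2-SVP and the LUMO of partner A at -0.9 eV at B3LYP-D3(BJ)/def2-SVP. Partner B has the HOMO of partner B at -7.5 eV at B3LYP-D3(BJ)/def2-SVP and the LUMO of partner B at -0.3 eV at B3LYP-D3(BJ)/def2-SVP. The gap from the HOMO of partner A to the LUMO of partner B at B3LYP-D3(BJ)/def2-SVP, 3.9 eV, is smaller than the gap from the HOMO of partner B to the LUMO of partner A at B3LYP-D3(BJ)/def2-SVP, 6.6 eV.

Energies come last. Energies are given in electronic energy at ωB97M-V/def2-TZVP//B3LYP-D3(BJ)/def2-SVP in the gas phase and a barrier is counted from the separated molecules, unless something else is named. Getting each partner into its saddle-point shape has a price: the electronic distortion energy of partner A at B3LYP-D3(BJ)/def2-SVP in the gas phase, 8.7 kcal/mol, and that of partner B, 8.3 kcal/mol, are about the same. Against that price stands an electronic interaction energy of -16.8 kcal/mol between the two distorted partners at the transition state at B3LYP-D3(BJ)/def2-SVP in the gas phase. Across the whole step the calculation gives a reaction energy of -69.8 kcal/mol at ωB97M-V/def2-TZVP//B3LYP-D3(BJ)/def2-SVP in the gas phase, in electronic energy, between the separate, relaxed molecules of the two sides. The climb to the saddle point comes out as a 2.9 kcal/mol barrier at ωB97M-V/def2-TZVP//B3LYP-D3(BJ)/def2-SVP in the gas phase, in electronic energy, above the separated molecules. The blind forecast of 14.0 kcal/mol for the barrier in electronic energy above the separated molecules at ωB97M-V/def2-TZVP//B3LYP-D3(BJ)/def2-SVP in the gas phase came out 11.1 kcal/mol too high.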